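Look at the step as drawn, and read the groups off it: `C1CC1[C:2]#[N+:3][O-:4].C[C:6](C)=[CH2:1]>>C[C:6]1(C)[O:4][N:3]=[C:2](C2CC2)[CH2:1]1`. As drawn, from left to right, this step is a 1,3-dipolar cycloaddition of a nitrile oxide to an alkene. What sits at the reacting atoms? In the nitrile oxide `[O-:4][N+:3]#[C:2]C1CC1`, C2 carries a cyclopropyl group and is drawn triply bonded to N3, which bears a formal plus charge; N3 is joined to O4, which bears a formal minus charge. In the alkene `[CH2:1]=[C:6](C)C`, C6 carries two methyl groups, and C1 is a methylene end. Which bonds change, then? You can see two bonds form: C2-C1 joins the carbon with the cyclopropyl group to the methylene end, and O4-C6 joins the oxygen to the carbon with the two methyl groups. C1-C6 drops to a single bond, and C2-N3 is drawn as a double bond on the right-hand side. In the product `C[C:6]1(C)[CH2:1][C:2](C2CC2)=[N:3][O:4]1`, C1, C2, N3, O4 and C6 make up a five-membered ring, and neither N3 nor O4 bears a formal charge. Nothing was optimised in a solvent model: the gas-phase geometries are kept, and the energy in such a model is computed on them as they are; the zero of every barrier is the separated molecules; every barrier here is an electronic energy at B3LYP-D3(BJ)/def2-SVP. This step's barrier stands at 8.5 kcal/mol in the gas phase and at 9.4 kcal/mol in a conductor-like polarizable continuum model of toluene: a change of +0.9 kcal/mol. With 1,540 steps of this class counted, a median shift of +0.9 kcal/mol is found, and a span of +0.5 kcal/mol to +1.5 kcal/mol for eight of ten; this step, itself counted, lies within that span. For a further step that belongs to this class, its barrier in the gas phase plus 0.9 kcal/mol stands for the one in the conductor-like model of toluene; the margin that goes with the estimate is 0.6 kcal/mol, the farthest that the span runs from its median; the margin takes up the spread of the shift: how near a continuum model comes to a real solvent is another matter; the margin of this class is larger than half of its median shift (0.6 kcal/mol against 0.9 kcal/mol): in eight of ten counted steps the barrier shifts the same way, by +0.5 kcal/mol at one end and +1.5 kcal/mol at the other. For the step at hand, 8.5 kcal/mol plus 0.9 kcal/mol gives 9.4 kcal/mol, the very value computed in the conductor-like model of toluene, to the tenth; the barrier in the gas phase, left as it is, lies 0.9 kcal/mol from the value computed in the conductor-like model of toluene.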